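In `CC[C:3]#[N+:2][N-:6]C.FC(F)(F)[C:9]#[N:5]>>CC[c:3]1[n:2][n:6](C)[c:9](C(F)(F)F)[n:5]1` the bonds that have to be made are C3-N5 and N6-C9, and none of the bonds drawn on the left is broken. The step drawn here, read from left to right, is a 1,3-dipolar cycloaddition of a nitrile imine to a nitrile.

The nitrile imine `CC[C:3]#[N+:2][N-:6]C` supplies a chain of three atoms, C3, N2 and N6. C3 is joined to N2 by a triple bond, and N2 is joined to N6 by a single bond. The formal positive charge stands on N2 and the formal negative charge on N6, so the molecule as a whole is neutral. The nitrile `FC(F)(F)[C:9]#[N:5]` supplies two atoms, C9 and N5, joined by a triple bond.

The new bonds join the ends of the chain to the ends of the nitrile. C3 bonds to N5, and N6 bonds to C9. Each new link therefore joins a carbon to a nitrogen, and N2 takes on no new partner. The nitrogen-nitrogen bond of the chain stays in place.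

Two of the drawn triple bonds pay for this. C3-N2 drops from a triple bond to a ring bond, and N5-C9 does the same. The formal charges on N2 and N6 are gone from the drawn product.

That product, `CC[c:3]1[n:2][n:6](C)[c:9](C(F)(F)F)[n:5]1`, is a triazole, a five-membered ring of two carbons and three nitrogens. Going round it, one passes C3, N2, N6, C9 and N5, and then returns to C3.

The groups at the reacting atoms are few and can be read directly from the structures. C3 carries an ethyl group, attached through its methylene end. N6 carries a methyl group. C9 carries a trifluoromethyl group, whose three fluorines stand on the carbon next to C9. N2 and N5 carry no substituent, and neither of them bears a hydrogen. All three groups come through the step unchanged and end up on the ring of the product, each on the atom that carried it at the start.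

How far a bond has come means the share that it has made of its change in Wiberg bond order between the path's two ends; energies are electronic, at B3LYP-D3(BJ)/def2-SVP, in the gas phase, counted from the complex of the two partners. The step has a barrier of 4.1 kcal/mol and a reaction energy of -85.4 kcal/mol. The saddle point has C3-N5 at 2.40 Å (bond order 0.16) and N6-C9 at 2.15 Å (bond order 0.25). 15%: so far, on the mean, the two forming bonds have come at the saddle point; over 47 steps of the class, computed alike, the median is 17%, and the middle eight tenths run from 15% to 18%: this step lies at the lower edge of that span, within a point of its end. Of these steps the half with a reaction energy of -78.0 kcal/mol or under has its saddle points at a median of 17%, the other half at 17%: within a point of each other: in this class the two halves do not part; this step is of the more downhill half. Over 154 classes computed alike the classes' saddle points lie at a median of 26% in the most downhill third of the classes, by their median reaction energies (-108.0 kcal/mol to -35.0 kcal/mol), of 39% in the middle third and of 51% in the third at the uphill end (-10.0 kcal/mol to +38.3 kcal/mol); this step's class, at -78.0 kcal/mol, stands in the first third; for related steps textbooks know this direction, the more downhill the earlier the saddle point, as the Hammond postulate. Eight of ten or more of the steps of this step's class keep within 2 points of its median; allow for as much on a next step of the class.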